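Which bonds form and which break? `CC(C)N[CH2:4][C:11]#[N:6]>>CC(C)N[CH2:4][N+:6]#[C-:11]`. We start at the left of the arrow and read along the chain. The molecule is a secondary amine. Its nitrogen carries an isopropyl group on one side and the methylene carbon C4 on the other. C4 in turn carries a cyano group, in which carbon C11 is triply bonded to nitrogen N6. Two bonds change here. C4-C11 breaks, and C4-N6 forms. The two-atom unit of C11 and N6 is drawn with a triple bond on both sides of the arrow; what changes is the end by which it holds on to C4. On the left the unit is attached through its carbon, on the right through its nitrogen. We are looking at a nitrile that becomes an isocyanide. The product is drawn with a positive formal charge on N6 and a negative formal charge on C11, and C11 is now the end of the chain, with N6 as its one neighbour. The isopropyl group, the amine nitrogen with its hydrogen, and the two hydrogens on C4 appear unchanged on both sides. All the atoms on the left are there again on the right, in one molecule, and we call it an isomerisation. What is there at the end that was absent at the start is the pair of formal charges and a chain that ends in carbon.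

Next on the board: `C[CH:2]=[O:9].N/[CH:5]=[CH:3]/N>>C[CH:2]1[O:9][CH:5](N)[CH:3]1N`. The second reaction has two molecules on its left. One is acetaldehyde: a methyl group on the carbonyl carbon C2, which is doubly bonded to O9 and carries one hydrogen. The other is an alkene, C3 and C5 joined by a double bond, with a primary amino group and one hydrogen on each carbon, and the two amino groups are drawn trans across the double bond. Two bonds form. C2-C3 forms between the carbonyl carbon and one alkene carbon, and O9-C5 forms between the carbonyl oxygen and the other alkene carbon. C3-C5 drops to a single bond, and C2-O9 drops to a single bond. At the saddle point the reacting atoms form a ring of four atoms: C2, C3, C5 and O9. The product is an oxetane, a four-membered ring of one oxygen and three carbons. In that ring O9 is bonded to C2 and C5, and C3 is bonded to C2 and C5 as well. C2 keeps its methyl group, while C3 and C5 each keep an amino group, and C5 ends up bearing both the ring oxygen and a nitrogen. New at the end are the ring and the ether oxygen; gone are both double bonds.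

Now we stand back and read the two drawings against each other. They share no molecule. Both contain amine nitrogens that keep all their bonds, and both have a multiple bond between carbon and a heteroatom at the reacting site. In the first reaction a triple bond is carried from left to right, and one single bond is traded for another; in the second reaction two double bonds are used up and two single bonds appear. The first reaction leaves an open chain an open chain, while the second makes a ring. The first reaction ends with formal charges drawn on neighbouring atoms, and the second ends with neutral atoms throughout. Oxygen takes part in the second alone. The drawings differ in much else too, from the alkyl groups to the count of carbon atoms.

Counting what goes in and which atoms take part, the second reaction starts from two molecules, the first reaction from one; in neither is a hydrogen among the atoms whose bonds form or break. The level is ωB97M-V/def2-TZVP on geometries from B3LYP-D3(BJ)/def2-SVP in the gas phase throughout; the first reaction's barriers are counted from the minimum at the reactant end of the path, the second's from the separated molecules. A frequency calculation at B3LYP-D3(BJ)/def2-SVP gives the zero-point and thermal terms; the temperature is 298.15 K. The first reaction's barrier in kcal/mol: electronic energy 43.9; with zero-point energy 42.4; enthalpy 42.6; free energy (harmonic, 1 atm) 42.3; free energy (low modes after Grimme, 1 M) 42.2. For the second reaction, in kcal/mol: 29.6 in electronic energy, 31.7 with zero-point energy, 30.6 as an enthalpy, 44.2 as a free energy (harmonic, 1 atm), 42.4 as a free energy (low modes after Grimme, 1 M). From 1 atm to 1 M: the second reaction's free-energy barrier, in which two molecules become one saddle point, falls by 1.9 kcal/mol at 298.15 K (RT ln 24.46); the first reaction's, in which one species goes in, stays as it is. What is left of the last step once the standard state is set aside, -0.1 in the first reaction and +0.1 kcal/mol in the second, is the low modes' treatment after Grimme.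

Across the isomerisation of the nitrile and the ring formation from aldehyde and alkene, the computed result is that zero-point energy shifts the first reaction's barrier by -1.5 and the second reaction's by +2.1 kcal/mol; 3.6 kcal/mol lies between the two steps, and the lower one is the first reaction's. One molecule goes in on the left board and two on the right, and in the calculation going from enthalpy to free energy (harmonic, 1 atm) moves the second reaction's barrier by +13.6 and the first reaction's by -0.3 kcal/mol: the second reaction's step is the higher by 13.9 kcal/mol. The amine with its migrating two-atom unit is one molecule that is still one structure at its saddle point. Of the first reaction's step of -0.3 kcal/mol from enthalpy to free energy (harmonic, 1 atm), translation gives 0.0, rotation 0.0, the vibrations -0.3 kcal/mol. Acetaldehyde and the diaminoalkene are two molecules that are one structure at the saddle point, the four-atom ring in which C2-C3 and O9-C5 form. The second reaction's step from enthalpy to free energy (harmonic, 1 atm), +13.6 kcal/mol, by its parts: +10.6 from translation, +5.3 from rotation, -2.3 kcal/mol from vibrations. Set next to each other, translation and rotation, the motion of whole molecules, move the second reaction's barrier by +15.9 and the first reaction's by 0.0 kcal/mol: in the second reaction the vibrations give back a part of what the lost motion costs. Among computed pairs with one partner from one molecule and the other from two, the step from enthalpy to free energy is the higher for the reaction from two molecules, as in 100 of 100 pairs of this kind. Two molecules that move and turn freely become one structure at the saddle point; motions of whole molecules become vibrations, entropy is lost, and at 298.15 K that loss raises the free-energy barrier. Returning to the nitrile and the oxetane on the board, in electronic energy the first reaction's barrier is the higher by 14.3 kcal/mol; in free energy (low modes after Grimme, 1 M) the two lie within 1.0 kcal/mol of each other: the gap has closed to within that mark.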